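`N#Cc1cccc([C:6]2=[CH:2][CH2:7]O[CH2:8]2)c1`

Which groups sit on the atoms that react? The reactant is a five-membered ring of four carbons and one oxygen, and the oxygen is flanked by C7 and C8. Each of these two carbons is saturated and carries two hydrogens, one of which is named here: H7 on C7 and H8 on C8. C6 and C2 are joined by the one double bond of the ring. C2 holds a single hydrogen and is bonded to C7. C6 holds a benzene ring with a cyano group meta to the link, and C6 is bonded directly to C8, so C8 stands next to the carbon with the aryl group, while C7 stands next to C2.

What does the step do to these atoms? The step as drawn is `N#Cc1cccc([C:6]2=[CH:2][CH2:7]O[CH2:8]2)c1>>N#Cc1cccc(-[c:6]2[cH:2][cH:7]o[cH:8]2)c1.[H][H]`. As drawn, from left to right, this step is a loss of dihydrogen from a five-membered ring (a 1,4-elimination across the ring).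

The two named hydrogens leave the ring as one molecule: H7-C7 and C8-H8 break, and H7-H8 forms. Inside the ring, C7-C2 and C6-C8 gain double-bond character, and C2-C6 drops to a single bond. The ring on the right is a furan, with the aryl group still on C6.

What would one expect from these structures alone? The forecaster reasoned that two strong carbon-hydrogen bonds would have to stretch before the new bond could pay for them. The forecaster guessed a figure for the barrier from this cost. The forecaster thought that the aryl group might ease the stretch of C8-H8, on the mistaken premise that the cyano-bearing ring could take up charge building at C8; conjugation would spread such a charge to C2, not into the aryl group on C6. The forecaster reasoned that a pericyclic step would keep the two hydrogen transfers tightly coupled, and that the aryl group would disturb them only modestly. It concluded that both carbon-hydrogen bonds should break in concert. The forecaster pictured a transition state roughly midway, with both of these bonds extended and the two hydrogens already close. The path should run in a single smooth stage, with no intermediate plateau.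

What does the calculation show? The level is B3LYP-D3(BJ)/def2-SVP in the gas phase and the energies are given in electronic energy, unless something else is named; a barrier is counted from the minimum at the reactant end of the path. The bond orders are of Wiberg's kind, in the IAO basis. Three bonds are the ones to watch in the molecule at each point, each given by its length and its bond order: H7-H8, H7-C7 and C8-H8. In the calculation, at 1% of the stretch of the path in which the bonds change the electronic energy at B3LYP-D3(BJ)/def2-SVP in the gas phase is 22.1 kcal/mol above the minimum at the reactant end of the path, with H7-H8 at 1.67 Å (bond order 0.04), H7-C7 at 1.17 Å (0.87), C8-H8 at 1.16 Å (0.87).

Where along the path does the transition state lie? The transition state lies at 37% of the stretch of the path in which the bonds change. The same three bonds are the ones to look at in this saddle point: at 37% of the stretch of the path in which the bonds change the electronic energy at B3LYP-D3(BJ)/def2-SVP in the gas phase is 51.3 kcal/mol above the minimum at the reactant end of the path, with H7-H8 at 1.05 Å (bond order 0.42), H7-C7 at 1.52 Å (0.45), C8-H8 at 1.50 Å (0.47). The blind forecast that the transition state would be central holds: judged by how far the bond changes have come, the transition state is central.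

How high is that saddle point? The climb comes out as a 51.3 kcal/mol barrier in electronic energy above the minimum at the reactant end of the path at B3LYP-D3(BJ)/def2-SVP in the gas phase. Beside it stands a 54.0 kcal/mol barrier in electronic energy above the minimum at the reactant end of the path at ωB97M-V/def2-TZVP//B3LYP-D3(BJ)/def2-SVP in the gas phase. On the height of the climb, the blind forecast of 46.0 kcal/mol for the barrier in electronic energy above the minimum at the reactant end of the path at B3LYP-D3(BJ)/def2-SVP in the gas phase was 5.3 kcal/mol too low.

Do the two carbon-hydrogen bonds change one after the other, or side by side? For the bond to C7, H7-C7 reaches half of its change at 37% of the stretch of the path in which the bonds change, and for the bond to C8, C8-H8 reaches half of its change at 37% of that stretch. Back at the saddle point, at the transition state, H7-C7 and C8-H8 are about equally far along. On the sequence of the two bonds, the blind forecast that the two bonds would change together along the path holds: along the path H7-C7 and C8-H8 change together.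

Is there a resting place anywhere between the two ends? Concerning the shape of the path, the forecast that the path would run in one stage holds: the path runs in one stage.

What remains of the two bonds to the ring on the far side of the saddle point? One more look at the three bonds settles this, again by length and bond order. At 98% of the stretch of the path in which the bonds change the electronic energy at B3LYP-D3(BJ)/def2-SVP in the gas phase is 24.2 kcal/mol above the minimum at the reactant end of the path, with H7-H8 at 0.77 Å (bond order 0.93), H7-C7 at 2.12 Å (0.04), C8-H8 at 2.10 Å (0.05). At 98% of that stretch the path is not yet at its end: the energy there lies 11.8 kcal/mol above the minimum at the product end of the path. The whole step carries a 12.4 kcal/mol reaction energy in electronic energy between the minima at the two ends of the path at B3LYP-D3(BJ)/def2-SVP in the gas phase.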